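The bonds at stake in `N1(Cc2[nH]c3ccccc3n2)CCN(CC1)c1ccc[n:8]n1.c1c(ccc([CH2:7][Br:4])c1)F>>c1c([CH2:7][n+:8]2nc(ccc2)N2CCN(Cc3[nH]c4ccccc4n3)CC2)ccc(F)c1.[Br-:4]` are two: N8-C7 forms and C7-Br4 breaks. The drawing shows an SN2 attack on an alkyl halide by the ring nitrogen of a pyridine-type ring. N8 belongs to a six-membered aromatic ring with two adjacent nitrogens, and the ring carbon next to the other nitrogen carries a saturated six-membered ring with two nitrogens. C7 is the methylene carbon between the fluorinated benzene ring and Br4. The reactants are neutral; the products are a cation with a formal positive charge on N8 and a bromide anion.

How high is the saddle point between these two sides? In which kind of energy is that height quoted, and from which zero is it counted? Each number below belongs to the one saddle point. Throughout, the measure is gas-phase electronic energy, from the separate molecules, unless said otherwise. A neural network potential named OrbMol v2 yielded both energies and geometries. The bare electronic energy gives the step a barrier of 16.3 kcal/mol, in electronic energy, above the separated molecules. The path began from a single starting conformer.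

The next kind of energy is free energy. The treatment of low modes after Grimme places the entropy of each vibration between that of a harmonic oscillator and that of a free rotor, nearer the rotor the softer the vibration, while zero-point energy and enthalpy stay harmonic. So treated, this step has a barrier of 31.7 kcal/mol, in free energy (low modes treated after Grimme, at 298 K and 1 atm), above the isolated molecules. The barrier counted from the isolated molecules rises by 15.4 kcal/mol once free energy takes the place of electronic energy.

Where does the count begin? Two partners offer two zeros: the separate molecules, and the minimum on the reactant side in which the two lie together. The electronic barrier is 10.0 kcal/mol higher from the complex of the two partners than from the separated molecules. Against this second zero this step has a barrier of 26.3 kcal/mol, in electronic energy, above the partners' complex. Turning to free energy at the same zero, this step has a barrier of 27.3 kcal/mol, in free energy, above the two partners' complex. The potential was trained to match ωB97M-V with def2-TZVPD.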